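In `C[Si](C)(C)/[CH:5]=[CH:8]/[CH2:2][SiH:9](C)C>>C[Si](C)(C)[C@H:5]([SiH:9](C)C)[CH:8]=[CH2:2]`, the Si9-C5 bond forms and the Si9-C2 bond breaks, which carries Si9 from one end of a three-carbon chain to the other; C5-C8 drops to a single bond and C2-C8 rises to a double bond. The reactant is an open chain with a silicon group at each end. At one end, C5 is a doubly bonded carbon that bears one hydrogen and a trimethylsilyl group, whose silicon carries three methyl groups. C8, the middle carbon, bears one hydrogen, and the trimethylsilyl group and C2 are drawn trans across the C5-C8 double bond. At the other end, C2 is a methylene carbon joined by single bonds to C8 and to Si9. Si9 is the silicon of a dimethylsilyl group: it bears two methyl groups and one hydrogen. In the product, C5 bears the two silicon groups and one hydrogen, and it is a stereocentre with its configuration drawn; C2 is a methylene end with no silicon on it. For this reaction's class there is a card (the numbers of one class's reactions, counted together), made from 41 reactions that we computed ourselves; as drawn, each is a 1,3-silyl shift of an allylsilane; they all start from an (E)-crotylsilane with two hydrogens and one further group on silicon, an allylsilane with an (E) group at position 3 and three hydrogens, or two methyl groups and one hydrogen on silicon, or an allylsilane with a (Z) group at position 3 and three hydrogens on silicon. Energies are electronic energies at ωB97M-V/def2-TZVP//B3LYP-D3(BJ)/def2-SVP in the gas phase; a barrier counts from the minimum at the reactant end of the path. The card's barriers: median 48.6 kcal/mol; eight in ten from 42.7 kcal/mol to 51.5 kcal/mol. For a member left out, the estimate by the others' median lies 2.6 kcal/mol from its calculated barrier on the mean; it comes within two kcal/mol for 54% of the members. The other members' median gives this reaction 48.6 kcal/mol. This reaction's barrier from the calculation itself is 46.5 kcal/mol. Of the card's barriers eight in ten fill a range, and this one lies inside it. The estimate came out 2.1 kcal/mol too high, a miss about as large as the card's mean error of 2.6 kcal/mol. At the saddle point, eight of ten of the card's reactions show Si9-C5 at 2.31 Å to 2.41 Å; estimate 2.34 Å, calculation 2.41 Å; eight of ten of the card's reactions show Si9-C2 at 2.32 Å to 2.46 Å; estimate 2.35 Å, calculation 2.38 Å.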